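Before any number, look at what is drawn. The step to examine is `C[S:2][O:3][C:6](C)(C)[C:8]#[C:1]C1CC1>>C[S@:2](=[O:3])[C:1](C1CC1)=[C:8]=[C:6](C)C`. On the left, S2 carries a methyl group and is bonded to O3. O3 is bonded to C6, a carbon with two methyl groups. C6 is joined to C8, and C8 is joined through a triple bond to C1, which bears a cyclopropyl group. On the right, S2 keeps its methyl group and has C1 as a new neighbour. C1-S2 forms and C6-O3 breaks. C8-C6 rises to a double bond, and O3-S2 rises to a double bond. C1-C8, drawn triple on the left, is drawn double on the right. The step drawn here, read from left to right, is a [2,3]-sigmatropic rearrangement of a propargylic sulfenate to an allenyl sulfoxide. At the saddle point the reacting atoms form a ring of five atoms: S2, O3, C6, C8 and C1.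

What has to be known before anyone quotes "the barrier" of that saddle point? Which kind of energy is meant? Counted from where? At which level? For what comes next, energies are given in electronic energy at ωB97M-V/def2-TZVP//B3LYP-D3(BJ)/def2-SVP in the gas phase and a barrier is counted from the reactant at its lowest located minimum, unless something else is named. On that convention the calculation finds a 22.0 kcal/mol barrier above the reactant at its lowest located minimum, in electronic energy at ωB97M-V/def2-TZVP//B3LYP-D3(BJ)/def2-SVP in the gas phase.

A barrier is a difference, so what is its zero? The reactant at its lowest located minimum is one candidate, and the minimum at the reactant end of the path is a second. The climb then comes out as a 21.9 kcal/mol barrier above the minimum at the reactant end of the path, in electronic energy at ωB97M-V/def2-TZVP//B3LYP-D3(BJ)/def2-SVP in the gas phase.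

And if the geometries stay and only the level changes, what becomes of the number? The barrier in electronic energy above the reactant at its lowest located minimum in the gas phase, always with the saddle point and the minima on both sides as optimised at B3LYP-D3(BJ)/def2-SVP, comes to 19.4 kcal/mol at B3LYP-D3(BJ)/def2-SVP, 21.0 kcal/mol at B3LYP/6-31G(d), 28.1 kcal/mol at M06-2X/6-31G(d), 24.1 kcal/mol at ωB97X-D/6-311+G(d,p) and 22.0 kcal/mol at ωB97M-V/def2-TZVP. How large is each gap, taken one at a time? With B3LYP-D3(BJ)/def2-SVP as the reference, B3LYP/6-31G(d)//B3LYP-D3(BJ)/def2-SVP gives a barrier, counted from the reactant at its lowest located minimum, that is 1.6 kcal/mol higher, in electronic energy in the gas phase. The next comparison is of the same kind: with B3LYP-D3(BJ)/def2-SVP as the reference, M06-2X/6-31G(d)//B3LYP-D3(BJ)/def2-SVP gives a barrier, counted from the reactant at its lowest located minimum, that is 8.7 kcal/mol higher, in electronic energy in the gas phase. One more remains, and on the same geometries, with B3LYP-D3(BJ)/def2-SVP as the reference, ωB97X-D/6-311+G(d,p)//B3LYP-D3(BJ)/def2-SVP gives a barrier, counted from the reactant at its lowest located minimum, that is 4.7 kcal/mol higher, in electronic energy in the gas phase.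

Where does the step lead, then? The step has a 7.6 kcal/mol reaction energy between the minima at the two ends of the path, in electronic energy at B3LYP-D3(BJ)/def2-SVP in the gas phase. The same step has a -0.6 kcal/mol reaction energy between the minima at the two ends of the path, in electronic energy at ωB97M-V/def2-TZVP//B3LYP-D3(BJ)/def2-SVP in the gas phase.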